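Student: How high is the barrier when this azide meets this alkene, and how far does the number shift from one level of theory to another?

Tutor: Let us begin with the ring of atoms in which the bonds change, and for that we need the reaction as drawn: `CS(=O)(=O)[N:6]=[N+:5]=[N-:7].C1CC1[CH:1]=[CH2:9]>>CS(=O)(=O)[N:6]1[N:5]=[N:7][C@@H:1](C2CC2)[CH2:9]1`. Read the labels along the azide chain: N6 carries the sulfonyl group, N5 stands in the middle, and N7 is the free end. On the alkene, C1 carries the cyclopropyl ring and C9 is the methylene end. At the saddle point the reacting atoms N6, N5, N7, C1 and C9 form a ring of five atoms. Two bonds form, N6-C9 and N7-C1. N6-N5 drops to a single bond, and C9-C1 drops to a single bond.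

The step drawn here, read from left to right, is a 1,3-dipolar cycloaddition of an azide to an alkene.

The saddle point and the minima on both sides were optimised at B3LYP-D3(BJ)/def2-SVP. The other two levels here, M06-2X/6-31G(d) and ωB97M-V/def2-TZVP, are single points on those same structures. What does each of these two levels do to the barrier of this one step? And what are the barriers themselves?

Unless something else is named, barriers are counted from the separated molecules and given in electronic energy, in the gas phase, at B3LYP-D3(BJ)/def2-SVP.

Take the two single points in the order just named, each set beside the geometry's own level. Set against B3LYP-D3(BJ)/def2-SVP, M06-2X/6-31G(d)//B3LYP-D3(BJ)/def2-SVP raises the barrier, counted from the separated molecules, by 3.5 kcal/mol; both barriers are in electronic energy in the gas phase. The second single point comes next. Set against B3LYP-D3(BJ)/def2-SVP, ωB97M-V/def2-TZVP//B3LYP-D3(BJ)/def2-SVP raises the barrier, counted from the separated molecules, by 6.9 kcal/mol; both barriers are in electronic energy in the gas phase.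

Now the barriers themselves. One set of structures, the saddle point and the minima on both sides as optimised at B3LYP-D3(BJ)/def2-SVP, gives a barrier in electronic energy above the separated molecules in the gas phase of 13.0 kcal/mol at B3LYP-D3(BJ)/def2-SVP, 16.5 kcal/mol at M06-2X/6-31G(d) and 19.9 kcal/mol at ωB97M-V/def2-TZVP.

There remains the energy between the two sides of the step, with the separate reactants on the left and the product on the right. Beginning with the geometry's own level, the step comes out with a reaction energy of -28.2 kcal/mol between the separate, relaxed molecules of the two sides, in electronic energy at B3LYP-D3(BJ)/def2-SVP in the gas phase. The first single point has a reaction energy of -35.9 kcal/mol between the separate, relaxed molecules of the two sides, in electronic energy at M06-2X/6-31G(d)//B3LYP-D3(BJ)/def2-SVP in the gas phase. The second single point has a reaction energy of -30.2 kcal/mol between the separate, relaxed molecules of the two sides, in electronic energy at ωB97M-V/def2-TZVP//B3LYP-D3(BJ)/def2-SVP in the gas phase.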